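How far along its path does the saddle point of this step lie, and where does that place the step among others of its class?

At the reactant end of the path no bond has started to change, and the two molecules stand as drawn: `CC(=O)[N-:6]/[N+:8](C)=[N:7]/C(F)F.CC(=O)[C:3]#[CH:5]>>CC(=O)[N:6]1[N:8](C)[N:7](C(F)F)[CH:5]=[C:3]1C(C)=O`.

The step drawn here, read from left to right, is a 1,3-dipolar cycloaddition of an azimine to an alkyne.

The azimine `CC(=O)[N-:6]/[N+:8](C)=[N:7]/C(F)F` is a chain of three nitrogen atoms. N6 stands at one end, carries an acetyl group and has the formal negative charge. N8 stands in the middle, carries a methyl group and has the formal positive charge. N7 stands at the other end and carries a difluoromethyl group. N7 is joined to N8 by a double bond, and N6 is joined to N8 by a single bond. The alkyne `[CH:5]#[C:3]C(C)=O` has a carbon-carbon triple bond between C3 and C5. C3 carries an acetyl group, and C5 carries one hydrogen atom.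

Two bonds form in this step, and each of them joins one end of the azimine chain to one end of the triple bond. N7-C5 is a new bond between the nitrogen with the difluoromethyl group and the carbon with the hydrogen atom. N6-C3 is a new bond between the nitrogen with the acetyl group and the carbon with the acetyl group. Neither drawing shows a bond broken outright. N7-N8 drops to a single bond. C5-C3, a triple bond in the alkyne, stands as a double bond in the product. N6-N8 is drawn as a single bond on both sides.

The product `CC(=O)[C:3]1=[CH:5][N:7](C(F)F)[N:8](C)[N:6]1C(C)=O` is a five-membered ring of N6, N8, N7, C5 and C3, and it is drawn with no formal charges. Every substituent stays where it was: the acetyl group on N6, the methyl group on N8, the difluoromethyl group on N7, the hydrogen atom on C5 and the acetyl group on C3. The two acetyl groups now sit on neighbouring ring atoms, N6 and C3. At the saddle point the reacting atoms form a ring of five atoms.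

At B3LYP-D3(BJ)/def2-SVP in the gas phase: electronic energies, counted from the complex of the two partners; a bond's progress is the share made of its change in Wiberg bond order between the path's two ends. The step has a barrier of 15.6 kcal/mol and a reaction energy of -56.0 kcal/mol. The saddle point in numbers: N7-C5 2.07 Å (bond order 0.36) and N6-C3 2.27 Å (bond order 0.26). 30%: so far, on the mean, the two forming bonds have come at the saddle point; over 158 steps of the class, computed alike, the median is 30%, and the middle eight tenths run from 28% to 32%: this step lies inside that span. These steps split at their median reaction energy, -51.5 kcal/mol: the more downhill half has its saddle points at a median of 29%, the other half at 30%: within a point of each other: in this class the two halves do not part; this step is of the more downhill half. Three classes computed alike, in the order of their median reaction energies, each with that median and with the median of how far the bonds have come at its saddle points: this step's own class, 158 steps: -51.5 kcal/mol, 30%; 209 steps of the kind a four-electron ring opening of a 2H-oxete: -27.6 kcal/mol, 48%; 408 steps of the kind a cheletropic loss of sulfur dioxide from a 3-sulfolene to a diene: +1.1 kcal/mol, 54%. In this step's class the bonds have come within 2 points of the class's median in eight of ten or more of the steps: so much to allow for on a next step of the class. At the more reliable ωB97M-V/def2-TZVP the median reaction energy for the cheletropic loss of sulfur dioxide from a 3-sulfolene to a diene would be about +14 kcal/mol in place of +1.1 kcal/mol.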